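`CS(=O)(=O)[N:4]=[N+:1]=[N-:5].CO/[CH:8]=[CH:3]/C#N`

The ring of atoms in which the bonds change has five members, N4, N1, N5, C8 and C3, and the reaction that closes it is drawn as `CS(=O)(=O)[N:4]=[N+:1]=[N-:5].CO/[CH:8]=[CH:3]/C#N>>CO[C@@H:8]1[N:5]=[N:1][N:4](S(C)(=O)=O)[C@H:3]1C#N`. The step drawn here, read from left to right, is a 1,3-dipolar cycloaddition of an azide to an alkene. The azide is a chain of three nitrogens. N4 carries the sulfonyl group, N1 stands in the middle with a formal positive charge, and N5 is the terminal atom with a formal negative charge. In the alkene, C8 carries the methoxy group, C3 carries the cyano group, and a double bond joins the two carbons. Each carbon also bears one hydrogen. Two bonds form: N4-C3 joins the nitrogen with the sulfonyl group to the carbon with the cyano group, and N5-C8 joins the terminal nitrogen to the carbon with the methoxy group. N4-N1 drops to a single bond, and C3-C8 drops to a single bond. The ring as drawn in the product runs C8, N5, N1, N4, C3 and back to C8, with a double bond between N5 and N1 and the sulfonyl group on N4. The two carbons keep their methoxy and cyano groups, now on adjacent ring atoms.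

Two conventions apply from here on: unless something else is named, barriers are counted from the complex of the two partners and given in electronic energy, in the gas phase, at B3LYP-D3(BJ)/def2-SVP, and the bond orders are of Wiberg's kind, in the IAO basis and the charges are IAO charges. N4-C3 and N5-C8 are the distances to watch along the path. 4% into the stretch of the path in which the bonds change, the electronic energy at B3LYP-D3(BJ)/def2-SVP in the gas phase stands at 14.3 kcal/mol above the complex of the two partners; N4-C3 is 2.44 Å long (bond order 0.06), N5-C8 is 2.55 Å long (0.07). Where does the transition state lie in that stretch? 48% of the stretch of the path in which the bonds change lies before the transition state. How long are N4-C3 and N5-C8 there? 48% into the stretch of the path in which the bonds change, the electronic energy at B3LYP-D3(BJ)/def2-SVP in the gas phase stands at 25.7 kcal/mol above the complex of the two partners; N4-C3 is 2.06 Å long (bond order 0.36), N5-C8 is 2.07 Å long (0.41). Crossing this point requires a barrier that comes to 25.7 kcal/mol in electronic energy above the complex of the two partners at B3LYP-D3(BJ)/def2-SVP in the gas phase. Beside it stands a barrier that comes to 30.2 kcal/mol in electronic energy above the complex of the two partners at ωB97M-V/def2-TZVP//B3LYP-D3(BJ)/def2-SVP in the gas phase. Which of the two forming bonds has come further at the transition state? N5-C8 and N4-C3 are about equally far along at the transition state. And how far have the two come on the scale of bond order? At the transition state the two forming bonds stand, on average, at 40% of their change in bond order; under 40% counts as early and over 60% as late, so it is central; the per cent of the stretch measures something else, the place on the way. Do N4-C3 and N5-C8 change one after the other or together? Along the path N5-C8 and N4-C3 change together. The path has a single stage. N4-C3 and N5-C8 are again the bonds to look at. 97% into the stretch of the path in which the bonds change, the electronic energy at B3LYP-D3(BJ)/def2-SVP in the gas phase stands at 0.2 kcal/mol below the complex of the two partners; N4-C3 is 1.58 Å long (bond order 0.88), N5-C8 is 1.58 Å long (0.89). The point at 97% of that stretch is not the path's end: its energy stands 8.5 kcal/mol above the minimum at the product end of the path. The calculation gives a -8.7 kcal/mol reaction energy in electronic energy between the minima at the two ends of the path at B3LYP-D3(BJ)/def2-SVP in the gas phase.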